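`COC(=O)[C:2]([C:3](C(C)=O)=[CH2:1])=[N+:5]=[N-:6]`

Take the drawing group by group. The diazo carbon C2 carries a methyl ester group and is bonded to C3. C3 carries an acetyl group and a double bond to C1, a methylene end with two hydrogens. On C2 sits N5, with a formal positive charge, and N6 is the terminal nitrogen, with a formal negative charge. Counting along the bonds, C1, C3, C2, N5 and N6 make a chain of five atoms, with C1 and N6 at its two ends. The step as drawn is `COC(=O)[C:2]([C:3](C(C)=O)=[CH2:1])=[N+:5]=[N-:6]>>COC(=O)[C:2]1=[C:3](C(C)=O)[CH2:1][N:6]=[N:5]1`.

The step drawn here, read from left to right, is a 1,5-electrocyclisation of a vinyldiazo compound to a 3H-pyrazole.

The drawn product holds a ring of five atoms, and it carries no formal charges. C1-N6 forms and closes the ring. C1-C3 and C2-N5 drop to single bonds, and C3-C2 rises to a double bond. N5-N6 is drawn as a double bond on both sides. So the ester group and the acetyl group end up on neighbouring ring carbons, C2 and C3, and C1 stays a methylene group, now between C3 and N6.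

For the numbers below, energies are given in electronic energy at B3LYP-D3(BJ)/def2-SVP in the gas phase, unless something else is named, and a barrier is counted from the minimum at the reactant end of the path. Also, by bond order is meant the Wiberg bond order in the IAO basis, by charge the IAO charge.

How far apart are C1 and N6 on the way up, and where does the energy stand there? In the calculation, at 25% of the stretch of the path in which the bonds change the electronic energy at B3LYP-D3(BJ)/def2-SVP in the gas phase is 21.9 kcal/mol above the minimum at the reactant end of the path, with C1-N6 at 2.44 Å (bond order 0.17).

Where does the transition state lie? The transition state comes at 50% of the stretch of the path in which the bonds change. How high does it stand? The calculation puts the climb at a 29.0 kcal/mol barrier in electronic energy above the minimum at the reactant end of the path at B3LYP-D3(BJ)/def2-SVP in the gas phase, beside a 29.4 kcal/mol barrier in electronic energy above the minimum at the reactant end of the path at ωB97M-V/def2-TZVP//B3LYP-D3(BJ)/def2-SVP in the gas phase.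

How far have the bond changes come at that point? Judged by how far the bond changes have come, the transition state is central. At what point on the path has C1-N6 come midway? C1-N6 is half changed at 55% of the stretch of the path in which the bonds change. In how many stages do the bonds change? Along the path the bonds change in one stage.

Back at C1 and N6, at 98% of the stretch of the path in which the bonds change the electronic energy at B3LYP-D3(BJ)/def2-SVP in the gas phase is 3.7 kcal/mol above the minimum at the reactant end of the path, with C1-N6 at 1.55 Å (bond order 0.97). At 98% of that stretch the path is not yet at its end: the energy there lies 5.9 kcal/mol above the minimum at the product end of the path. For the whole step the calculation gives a -2.2 kcal/mol reaction energy in electronic energy between the minima at the two ends of the path at B3LYP-D3(BJ)/def2-SVP in the gas phase.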